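`CCC[C@H:8]1[CH2:3][C:4](=O)[O:2]1>>CCC[CH:8]=[CH2:3].O=[C:4]=[O:2]`

`O=[C:4]1[CH2:3][C@@H:8](c2cccc(Cl)c2)[O:2]1>>O=[C:4]=[O:2].Clc1cccc([CH:8]=[CH2:3])c1`

The two reactions drawn here belong to one class: read from left to right, each is a loss of carbon dioxide from a beta-lactone ([2+2] cycloreversion to an alkene).

The propyl member and the 3-chlorophenyl member differ at one spot, the group on C8. In the propyl member that group is a straight chain of three carbons. In the 3-chlorophenyl member it is a benzene ring joined to C8 through one ring carbon, with the chlorine meta to that join. Each starting material is a lactone with a four-membered ring. Going round the ring from the ring oxygen O2, we meet C4, the carbonyl carbon, then C3, a plain methylene, then C8, which carries one hydrogen and the varied group and closes back onto O2. In both reactions C3-C4 breaks and C8-O2 breaks, on opposite sides of the ring. No new bond forms. C3-C8 rises to a double bond, and O2-C4 rises to a double bond. The varied group sits directly on a reacting atom, C8, and C3 next to it bears no group. Each reaction gives two molecules. C4 and O2 leave with the carbonyl oxygen as carbon dioxide. C8 and C3 stay behind as a terminal alkene with its methylene end at C3, and the alkene keeps the group on C8: the propyl chain in one case, the 3-chlorophenyl ring in the other.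

Each structure is the one optimised at B3LYP-D3(BJ)/def2-SVP, whatever the level of its energy; the kind of energy and the medium stay the same throughout: electronic energy, in the gas phase; gaps of 1.0 kcal/mol or less are left uncalled; the zero of both barriers is the reactant at its lowest located minimum.

The propyl member's barrier stands at 36.8 kcal/mol and the 3-chlorophenyl member's at 33.7 kcal/mol at B3LYP/def2-SVP; the 3-chlorophenyl member's is the lower by 3.1 kcal/mol.

At B3LYP-D3(BJ)/def2-SVP, the propyl member has a barrier of 36.0 kcal/mol and the 3-chlorophenyl member one of 33.1 kcal/mol: the 3-chlorophenyl member has the lower barrier, by 2.9 kcal/mol.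

The propyl member's barrier moves by -0.8 kcal/mol from B3LYP/def2-SVP to B3LYP-D3(BJ)/def2-SVP, the 3-chlorophenyl member's by -0.6 kcal/mol: the gap (the 3-chlorophenyl member's barrier less the propyl member's) goes from -3.1 kcal/mol to -2.9 kcal/mol and so moves by 0.2 kcal/mol.

Among 196 counted pairs that 106 reactions of the class form, the sizes of the moves have these medians: 0.7 kcal/mol for a barrier, 0.2 kcal/mol for a gap; for eight of ten gaps the move is 0.4 kcal/mol or less; the order that is called at B3LYP/def2-SVP, in 147 pairs, stands at B3LYP-D3(BJ)/def2-SVP in 144, is turned round in none and is too close to call in 3; this pair is among those counted.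

For a further pair of this class, the gap at B3LYP-D3(BJ)/def2-SVP is usually found within 0.4 kcal/mol of the gap at B3LYP/def2-SVP; a single barrier is another matter: its median move, 0.7 kcal/mol, is at least twice the gap's, 0.2 kcal/mol; these numbers leave aside how near either level comes to the truth.

Worked on this pair: a move of 0.2 kcal/mol, within the allowance of 0.4 kcal/mol; and the order stands: the lower barrier is the 3-chlorophenyl member's at B3LYP/def2-SVP and at B3LYP-D3(BJ)/def2-SVP.

How often such an estimate holds was counted on some computed cases of the class; for further cases it may hold less often.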